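A: The step as drawn is `C[C:2]1=[C:8](F)[CH2:7][C:1](=O)[O:3][CH2:5]1>>C[C:2]([C:8](F)=[CH2:7])=[CH2:5].O=[C:1]=[O:3]`. C2 carries a methyl group, C8 carries a fluorine, and C1 is the carbonyl carbon of the lactone, bonded to the ring oxygen O3. O3 is bonded to the methylene C5, and the methylene C7 joins C8 to C1.

B: Which bonds have to go?

A: C5-O3 breaks and C7-C1 breaks, which frees the carbonyl end as carbon dioxide and leaves a diene.

A: As drawn, from left to right, this step is a retro-hetero-Diels-Alder loss of carbon dioxide from a 3,6-dihydro-2-pyranone to a diene.

B: What would one forecast from the structures alone?

A: The forecaster reasoned that both bonds would go in one concerted event. It reasoned that the methyl group and the fluorine should act as mild donors into the forming pi system. It expected them to lower the barrier slightly. The forecaster thought that the extreme stability of carbon dioxide should make this loss easier than a purely hydrocarbon fragmentation.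

B: And the energy balance?

A: The forecaster reasoned that one carbon-carbon single bond, one carbon-oxygen single bond and the ring's C2-C8 pi bond would be traded for two alkene pi bonds and the extra pi bond of carbon dioxide. It expected some conjugation to be gained in the diene. The forecaster concluded that the step should be uphill in electronic energy.

B: Then to the energies. On what terms are they quoted?

A: The level is ωB97M-V/def2-TZVP//B3LYP-D3(BJ)/def2-SVP in the gas phase and the energies are given in electronic energy, unless something else is named; a barrier is counted from the reactant at its lowest located minimum.

B: How high is the climb?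

A: For the saddle point the calculation has a 43.4 kcal/mol barrier in electronic energy above the reactant at its lowest located minimum at ωB97M-V/def2-TZVP//B3LYP-D3(BJ)/def2-SVP in the gas phase. The blind forecast of 42.0 kcal/mol for the barrier in electronic energy above the reactant at its lowest located minimum at ωB97M-V/def2-TZVP//B3LYP-D3(BJ)/def2-SVP in the gas phase came out 1.4 kcal/mol too low, which counts as a hit.

B: Does that figure move on the same geometries with other levels?

A: On the geometries optimised at B3LYP-D3(BJ)/def2-SVP, the saddle point's and those of the minima on both sides, the barrier in electronic energy above the reactant at its lowest located minimum in the gas phase comes to 38.5 kcal/mol at B3LYP-D3(BJ)/def2-SVP, 38.0 kcal/mol at B3LYP/6-31G(d), 37.2 kcal/mol at B3LYP-D3(BJ)/6-31G(d), 41.5 kcal/mol at ωB97X-D/6-311+G(d,p) and 43.4 kcal/mol at ωB97M-V/def2-TZVP.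

B: Set against the level of the geometries themselves, how large is each shift?

A: Going from B3LYP-D3(BJ)/def2-SVP to B3LYP/6-31G(d)//B3LYP-D3(BJ)/def2-SVP, in electronic energy in the gas phase, moves the barrier, counted from the reactant at its lowest located minimum, by 0.5 kcal/mol, which counts as about the same. Next, going from B3LYP-D3(BJ)/def2-SVP to B3LYP-D3(BJ)/6-31G(d)//B3LYP-D3(BJ)/def2-SVP, in electronic energy in the gas phase, lowers the barrier, counted from the reactant at its lowest located minimum, by 1.3 kcal/mol.

B: And the third comparison?

A: Going from B3LYP-D3(BJ)/def2-SVP to ωB97X-D/6-311+G(d,p)//B3LYP-D3(BJ)/def2-SVP, in electronic energy in the gas phase, raises the barrier, counted from the reactant at its lowest located minimum, by 2.9 kcal/mol.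

B: Where does the step lead?

A: Its end comes with a reaction energy in electronic energy between the minima at the two ends of the path at ωB97M-V/def2-TZVP//B3LYP-D3(BJ)/def2-SVP in the gas phase that comes to 0.8 kcal/mol. Beside it stands a reaction energy in electronic energy between the minima at the two ends of the path at B3LYP-D3(BJ)/def2-SVP in the gas phase that comes to 1.1 kcal/mol.

B: And with the products apart from one another?

A: That case carries a reaction energy in electronic energy between the separate, relaxed molecules of the two sides at ωB97M-V/def2-TZVP//B3LYP-D3(BJ)/def2-SVP in the gas phase that comes to 0.7 kcal/mol. As for the energy balance, the blind forecast of 8.0 kcal/mol for the reaction energy in electronic energy between the separate, relaxed molecules of the two sides at ωB97M-V/def2-TZVP//B3LYP-D3(BJ)/def2-SVP in the gas phase came out 7.3 kcal/mol too high.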